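`C/[N+:4]([O-:7])=[CH:6]/C1CC1.FC(F)(F)[C:8]#[CH:5]`

Ring of the reacting atoms at the saddle point: five atoms, N4, O7, C8, C5 and C6. Three of them, C6, N4 and O7, come from `C/[N+:4]([O-:7])=[CH:6]/C1CC1`, where N4 carries the formal positive charge and a methyl group, O7 the formal negative charge, and C6 a cyclopropyl group. The other two, C8 and C5, are the triple-bond carbons of `FC(F)(F)[C:8]#[CH:5]`; C8 holds the trifluoromethyl group and C5 the hydrogen.

What has to happen, reading reactants against `C[N:4]1[O:7][C:8](C(F)(F)F)=[CH:5][C@H:6]1C1CC1`: C6-C5 forms and O7-C8 forms. C6-N4 drops to a single bond. C5-C8, drawn triple in the alkyne, is drawn double in the product. The formal charges on N4 and O7 are gone in the product, and the trifluoromethyl group ends up on the carbon next to the ring oxygen.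

Note to self on how the numbers were made. The saddle point and the minima on both sides were optimised at B3LYP-D3(BJ)/def2-SVP in the gas phase. Every other level below is a single point on those geometries. Convention for everything that comes: energies are given in electronic energy at B3LYP-D3(BJ)/def2-SVP in the gas phase, unless something else is named, and a barrier is counted from the separated molecules.

Questions I want answered for this one saddle point. How does the barrier differ when the same functional and basis set are used without the D3 term? What does the other small basis set do? What do the three triple-zeta levels do?

Shifts first, in that order. Without the D3 term: in electronic energy in the gas phase, the change from B3LYP-D3(BJ)/def2-SVP to B3LYP/def2-SVP//B3LYP-D3(BJ)/def2-SVP raises the barrier, counted from the separated molecules, by 7.2 kcal/mol. With the other small basis set: in electronic energy in the gas phase, the change from B3LYP-D3(BJ)/def2-SVP to B3LYP-D3(BJ)/6-31G(d)//B3LYP-D3(BJ)/def2-SVP moves the barrier, counted from the separated molecules, by 0.3 kcal/mol, which counts as about the same. Now the three levels with the triple-zeta basis set. For the Minnesota one, in electronic energy in the gas phase, the change from B3LYP-D3(BJ)/def2-SVP to M06-2X/def2-TZVP//B3LYP-D3(BJ)/def2-SVP raises the barrier, counted from the separated molecules, by 5.6 kcal/mol. Next, in electronic energy in the gas phase, the change from B3LYP-D3(BJ)/def2-SVP to ωB97M-V/def2-TZVP//B3LYP-D3(BJ)/def2-SVP raises the barrier, counted from the separated molecules, by 4.3 kcal/mol. And finally, in electronic energy in the gas phase, the change from B3LYP-D3(BJ)/def2-SVP to ωB97X-D/def2-TZVP//B3LYP-D3(BJ)/def2-SVP raises the barrier, counted from the separated molecules, by 7.4 kcal/mol.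

Now the barriers themselves, same order, starting from the geometry's own level. The calculation has a 4.2 kcal/mol barrier in electronic energy above the separated molecules at B3LYP-D3(BJ)/def2-SVP in the gas phase. Then comes an 11.4 kcal/mol barrier in electronic energy above the separated molecules at B3LYP/def2-SVP//B3LYP-D3(BJ)/def2-SVP in the gas phase. The other small basis set yields a 3.9 kcal/mol barrier in electronic energy above the separated molecules at B3LYP-D3(BJ)/6-31G(d)//B3LYP-D3(BJ)/def2-SVP in the gas phase. The triple-zeta single points start with a 9.8 kcal/mol barrier in electronic energy above the separated molecules at M06-2X/def2-TZVP//B3LYP-D3(BJ)/def2-SVP in the gas phase. After that I have an 8.5 kcal/mol barrier in electronic energy above the separated molecules at ωB97M-V/def2-TZVP//B3LYP-D3(BJ)/def2-SVP in the gas phase, and the list closes with an 11.6 kcal/mol barrier in electronic energy above the separated molecules at ωB97X-D/def2-TZVP//B3LYP-D3(BJ)/def2-SVP in the gas phase.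

Reaction energies, kept apart from the barriers, same order again. The geometry's own level has a reaction energy of -53.5 kcal/mol in electronic energy between the separate, relaxed molecules of the two sides at B3LYP-D3(BJ)/def2-SVP in the gas phase. Next stands a reaction energy of -46.5 kcal/mol in electronic energy between the separate, relaxed molecules of the two sides at B3LYP/def2-SVP//B3LYP-D3(BJ)/def2-SVP in the gas phase. The other small basis set yields a reaction energy of -54.5 kcal/mol in electronic energy between the separate, relaxed molecules of the two sides at B3LYP-D3(BJ)/6-31G(d)//B3LYP-D3(BJ)/def2-SVP in the gas phase. Of the triple-zeta single points, one comes to a reaction energy of -51.8 kcal/mol in electronic energy between the separate, relaxed molecules of the two sides at M06-2X/def2-TZVP//B3LYP-D3(BJ)/def2-SVP in the gas phase. Another comes to a reaction energy of -54.4 kcal/mol in electronic energy between the separate, relaxed molecules of the two sides at ωB97M-V/def2-TZVP//B3LYP-D3(BJ)/def2-SVP in the gas phase. The remaining entry is a reaction energy of -51.5 kcal/mol in electronic energy between the separate, relaxed molecules of the two sides at ωB97X-D/def2-TZVP//B3LYP-D3(BJ)/def2-SVP in the gas phase.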